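Which bonds change in the step `[H]/N=[CH:2]/[O:4][CH2:1][O:8]C>>[O:4]=[CH2:1].[H]/N=[CH:2]/[O:8]C`, and how far is its barrier corrected between two kinds of energy? Sorted by what happens to the bonds, this step stands with steps that start from one molecule, from two public data sets, recomputed at one level, in which likewise a carbon-oxygen bond forms, two carbon-oxygen bonds break and a carbon-oxygen single bond becomes a double bond. Membership goes by the changing bonds and by which of them share an atom, not by what else the molecule bears; the largest member has 10 non-hydrogen atoms.

The reactant `[H]/N=[CH:2]/[O:4][CH2:1][O:8]C` is an open chain without a ring and without formal charges. At one end stands a nitrogen that bears one hydrogen and is double-bonded to C2. C2 carries one hydrogen and is singly bonded to O4. O4 links C2 to the methylene carbon C1, which bears two hydrogens and is also singly bonded to O8. O8 carries the methyl group at the other end of the chain. C1 therefore stands between two oxygens, O4 and O8, while C2 has the nitrogen and O4 as its neighbours other than hydrogen.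

In the step, C1-O8 breaks and C2-O8 forms, which moves the methoxy group from C1 to C2. C2-O4 breaks, and C1-O4 rises to a double bond. At the saddle point, the reacting atoms C1, O4, C2 and O8 form a ring of four atoms. The products are two molecules: formaldehyde, `[CH2:1]=[O:4]`, in which C1 bears its two hydrogens and a doubly bonded O4, and `[H]/N=[CH:2]/[O:8]C`, in which C2 now bears the methoxy oxygen O8.

Measured from the minimum at the reactant end of the path, the two barriers share one level, B3LYP-D3(BJ)/def2-SVP, which also gave geometries and harmonic frequencies; the gas counts as ideal, 1 atm, 298.15 K; in this class one molecule passes through the saddle point. A Gibbs free energy of activation adds to the electronic barrier the changes in zero-point energy, thermal enthalpy and, times minus the temperature, entropy. A correction of -2.0 kcal/mol leads from this step's barrier of 61.6 kcal/mol in electronic energy to 59.6 kcal/mol in free energy. Among 110 steps of this class the correction runs from -3.4 kcal/mol to -0.9 kcal/mol in four cases of five, with -2.1 kcal/mol as its median; the step told here lies inside that range. With only the electronic barrier of a further step in hand: take off 2.1 kcal/mol, keep 1.3 kcal/mol as margin; at least four of five counted steps lay inside. Tried on this step: 61.6 kcal/mol with 2.1 kcal/mol taken off comes to 59.5 kcal/mol; the calculation gives 59.6 kcal/mol: 0.1 kcal/mol off, inside the margin.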